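The question is this: for the step `C[C:2]#[N+:9][S-:5].COC[CH:8]=[C:3](C)C>>COC[C@@H:8]1[C:2](C)=[N:9][S:5][C:3]1(C)C`, how high is the barrier, how long are the two forming bonds at the transition state, and how far along the path does that transition state lie?

The forecaster saw the structures, the bonds that change, the level and the medium. It saw no number of the calculation. As drawn, from left to right, this step is a 1,3-dipolar cycloaddition of a nitrile sulfide to an alkene. Partner A is `C[C:2]#[N+:9][S-:5]`, which bears C2, S5 and N9, and partner B is `COC[CH:8]=[C:3](C)C`, which bears C3 and C8.

The structures can be read directly. In partner A, N9 stands between C2 and S5, C2 carries a methyl group, N9 bears the formal positive charge and S5 the formal negative charge. In partner B, C8 carries one hydrogen and a methoxymethyl group, while C3 carries two methyl groups and no hydrogen. Two new bonds must form: C2-C8 and S5-C3. C8-C3 drops to a single bond, and C2-N9 drops from a triple to a double bond. The drawn product holds a five-membered ring. Its members are C2, N9, S5, C3 and C8.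

The forecaster reasoned that the alkene would be electron-rich, with two methyl groups on C3 and a methoxymethyl group on C8. It reasoned that the main interaction would run from the occupied pi orbital of the alkene into an empty orbital concentrated on C2. It expected the larger lobe of that occupied orbital on the less substituted carbon C8. C2-C8 should therefore be the shorter of the two forming bonds at the transition state. S5-C3 should stay clearly longer because C3 carries two methyl groups and because sulfur would express partial bonding at a greater distance. The forecaster expected a strongly exothermic step because a high-energy dipole would form two sigma bonds at the cost of one pi bond from each partner. The transition state should therefore lie early, with both forming bonds still long. The forecaster reasoned that the match between the alkene and C2 would keep the barrier down, and that the two methyl groups on C3 would add some cost.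

Now the calculation. It locates a saddle point with a single imaginary frequency of 397i cm-1, and the path has a single stage. The optimised structure shows C2-C8 at 2.22 Å at the transition state. The forecast of 2.25 Å for C2-C8 was 0.03 Å too long, which counts as a hit. The other forming bond is S5-C3 at 2.78 Å. On that distance, the forecast of 2.55 Å for S5-C3 was 0.23 Å too short. Along the imaginary mode, of the stretching of the two forming bonds in the imaginary mode, C2-C8 makes up 78%.

The geometry leaves the electronic side of the question open. For that side, bond orders are Wiberg bond orders in the IAO basis and charges are IAO charges, at B3LYP-D3(BJ)/def2-SVP. The forming bonds show a C2-C8 bond order of 0.30 at the transition state and an S5-C3 bond order of 0.24. Beside them stand a C2-N9 bond order of 2.19 and a C8-C3 bond order of 1.56. On the sulfur atom, the calculation has S5 with a charge of -0.16 e at the reactant end of the path and S5 with a charge of -0.05 e at the transition state. C2-C8 stands at 31% of its change in bond order, and S5-C3 stands at 26% of its change in bond order. On average the two forming bonds stand at 28% of their change in bond order. As to the place of the transition state on the path, the blind forecast that the transition state would be early holds: the transition state is early.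

Now the energies. Unless something else is named, an energy here is an electronic energy at ωB97M-V/def2-TZVP on geometries from B3LYP-D3(BJ)/def2-SVP in the gas phase, and a barrier is counted from the separated molecules. The step as a whole has a reaction energy of -50.5 kcal/mol in electronic energy between the separate, relaxed molecules of the two sides at ωB97M-V/def2-TZVP//B3LYP-D3(BJ)/def2-SVP in the gas phase. A first figure for the climb is a barrier in electronic energy above the separated molecules at B3LYP-D3(BJ)/def2-SVP in the gas phase that comes to 4.7 kcal/mol. Split into its parts, the 16.6 kcal/mol of electronic energy to distort partner A, the 9.9 kcal/mol of electronic energy to distort partner B and the electronic interaction energy of -21.8 kcal/mol between them add up to the barrier of 4.7 kcal/mol in electronic energy above the separated molecules at B3LYP-D3(BJ)/def2-SVP in the gas phase. For the height asked about, the calculation arrives at a barrier in electronic energy above the separated molecules at ωB97M-V/def2-TZVP//B3LYP-D3(BJ)/def2-SVP in the gas phase that comes to 10.5 kcal/mol. The blind forecast of 13.0 kcal/mol for the barrier in electronic energy above the separated molecules at ωB97M-V/def2-TZVP//B3LYP-D3(BJ)/def2-SVP in the gas phase was 2.5 kcal/mol too high.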